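How high is the barrier for this step, and what does its transition state look like?

That is a good pair of questions, and we can take them patiently, one piece at a time. A forecaster who sees only the structures would start from the drawing itself, `COC(=O)c1ccc([CH2:5][CH2:1][S@:2](C)=[O:3])cc1>>COC(=O)c1ccc([CH:5]=[CH2:1])cc1.C[S:2][OH:3]`, and would look straight at the benzylic carbon C5.

The step drawn here, read from left to right, is a sulfoxide syn elimination.

Let us read the drawing with care before anything else. C5 carries the aryl ring, H5 and C1. The ring has a methyl ester group para to C5. C1 is a methylene carbon joined to C5 and S2, and S2 holds a methyl group and O3. Across the arrow, H5-O3 forms, H5-C5 breaks and C1-S2 breaks. C5-C1 rises to a double bond, and S2-O3 drops to a single bond.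

Now the forecaster's reasoning. The forecaster thought that the new double bond would conjugate with the ring. It expected this to help the product and, to a smaller degree, the transition state. The forecaster reasoned that the ester group should make H5 slightly more acidic, since H5 should leave as a proton-like species toward oxygen. The forecaster assumed that the small methyl group on sulfur would cost nothing on the way to the cyclic geometry. The forecaster concluded that the barrier should stay somewhat beneath that of an unactivated alkyl case. The forecaster expected C1-S2 to stretch strongly from a bond that should be long at the outset. It expected H5-O3 to be partway formed, and H5-C5 should still be partly present. The forecaster reasoned that the reaction should be close to thermoneutral in enthalpy and helped by entropy. It concluded that the transition state should sit centrally, neither early nor late.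

Let us turn to the calculation, which locates a saddle point with a single imaginary frequency of 1280i cm-1. Take the carbon-sulfur bond to begin with. The optimised structures have C1-S2 at 1.87 Å at the reactant end of the path and C1-S2 at 2.28 Å at the transition state. The forecast of 2.30 Å for C1-S2 is 0.02 Å longer than the calculated value and counts as a hit.

Now trace the hydrogen as it crosses. On the carbon side, the path has H5-C5 at 1.10 Å at the reactant end of the path and H5-C5 at 1.37 Å at the transition state. On the oxygen side, it has H5-O3 at 0.97 Å at the product end of the path and H5-O3 at 1.26 Å at the transition state. The forecast of 1.30 Å for H5-O3 is 0.04 Å longer than the calculated value and counts as a hit. The saddle point also has an angle H5-C5-C1-S2 of 5° at the transition state.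

Lengths alone leave open how far each bond has come, so we need a second measure. For that purpose, bond orders are Wiberg bond orders in the IAO basis and charges are IAO charges, at B3LYP-D3(BJ)/def2-SVP. The two bonds to H5 show an H5-O3 bond order of 0.43 at the transition state and an H5-C5 bond order of 0.44. The carbon skeleton and its sulfur neighbour show a C1-S2 bond order of 0.51 and a C5-C1 bond order of 1.31. Measured against the two ends of the path, H5-O3 has made 52% of its change in bond order, and H5-C5 has made 54% of its change in bond order. C1-S2 has made 40% of its change in bond order. On average the three forming and breaking bonds stand at 49% of their change in bond order. The calculation adds a synchronicity of 0.91 at the transition state. On the look of the saddle point as a whole: the blind forecast that the transition state would be central holds: this is a central transition state. H5-C5 and H5-O3 are about equally far along at the transition state, and along the path H5-C5 and H5-O3 change together. The path has a single stage.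

The motion itself is worth a glance too. Of the stretching of the three forming and breaking bonds in the imaginary mode, H5-O3 makes up 50%, and of the stretching of the three forming and breaking bonds in the imaginary mode, H5-C5 makes up 50%. Of the stretching of the three forming and breaking bonds in the imaginary mode, C1-S2 makes up 0%.

Charges tell us how the sulfur and oxygen atoms change. On the sulfur atom, the calculation has S2 with a charge of 1.02 e at the reactant end of the path and S2 with a charge of 0.70 e at the transition state. On the oxygen atom, it has O3 with a charge of -0.88 e at the reactant end of the path and O3 with a charge of -0.69 e at the transition state.

That brings us to your first question, the height of the climb. First, the convention: unless something else is named, an energy here is a free energy (harmonic, 1 M) at PBE0-D3(BJ)/def2-TZVP on geometries from B3LYP-D3(BJ)/def2-SVP in the gas phase, and a barrier is counted from the reactant at its lowest located minimum. The step as a whole comes to an 8.5 kcal/mol reaction energy in free energy (harmonic, 1 M) between the separate, relaxed molecules of the two sides at PBE0-D3(BJ)/def2-TZVP//B3LYP-D3(BJ)/def2-SVP in the gas phase. At this level, the step is further uphill than the forecaster's guess of a nearly thermoneutral reaction helped by entropy. Going from the gas phase to a conductor-like polarizable continuum model of acetonitrile at B3LYP-D3(BJ)/def2-SVP, in electronic energy, raises the barrier, counted from the reactant at its lowest located minimum, by 1.9 kcal/mol. Going from the gas phase to the SMD (solvation model based on density) continuum model of toluene at B3LYP-D3(BJ)/def2-SVP, in electronic energy, moves the barrier, counted from the reactant at its lowest located minimum, by 0.5 kcal/mol, which counts as about the same. Now for the height itself. Keeping the structures of the saddle point and of the minima on both sides as B3LYP-D3(BJ)/def2-SVP gave them, the barrier in free energy (harmonic, 1 M) above the reactant at its lowest located minimum in the gas phase is 18.8 kcal/mol at B3LYP-D3(BJ)/def2-SVP, 24.0 kcal/mol at M06-2X/6-311+G(d,p), 19.9 kcal/mol at PBE0-D3(BJ)/def2-SVP, 29.8 kcal/mol at ωB97M-V/def2-TZVP and 25.8 kcal/mol at PBE0-D3(BJ)/def2-TZVP. The blind forecast of 30.0 kcal/mol for the barrier in free energy (harmonic, 1 M) above the reactant at its lowest located minimum at PBE0-D3(BJ)/def2-TZVP//B3LYP-D3(BJ)/def2-SVP in the gas phase lies 4.2 kcal/mol over the calculated value.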